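What has to happen for `O=[C:3]1[CH:7]=[C:4](C(F)(F)F)[C@@H:8]1Cl>>O=[C:3]=[CH:7]/[C:4](C(F)(F)F)=[CH:8]/Cl` to go, and how high is the barrier?

Start with the bonds. Nothing has to be made between atoms that stand apart in the reactant, and one bond has to be broken: C3-C8 breaks. Three other bonds change their order, and each of them joins the same two atoms on both sides of the arrow. C3-C7 rises to a double bond. C4-C8 rises to a double bond. C7-C4 drops to a single bond.

Now read the reactant atom by atom, as you can with a pencil. It is a cyclobutenone, a ring of four carbons. C3 is the carbonyl carbon, with its oxygen outside the ring, and its neighbours in the ring are C7 and C8. C7 carries one hydrogen and is joined to C4 by the ring double bond. C4 carries the trifluoromethyl group and is bonded to C8. C8 carries one hydrogen and the chlorine, and it is the stereocentre of the reactant.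

Then take the link between C3 and C8 away and count neighbours. C3 is left with two, C7 and the oxygen, so it has a double bond to each: this is the central carbon of a ketene. C8 is left with three, C4, the hydrogen and the chlorine, so its bond to C4 is double. C7 now has a double bond to C3 and a single bond to C4. The result is an open chain running from the oxygen through C3, C7, C4 and C8 to the chlorine. The stereocentre is gone, and the double bond between C4 and C8 is drawn with a defined geometry. One molecule goes in and one comes out, with the same atoms.

The height of the barrier lies at the saddle point between these two structures, and for that we turn to the calculation.

Each number in a solvent rests on single points at the gas-phase geometries, in electronic energy at B3LYP-D3(BJ)/def2-SVP, and is set against the gas phase; the barrier is counted from the minimum at the reactant end of the path; up to 0.5 kcal/mol counts as about the same.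

For this ring opening the calculation finds a barrier of 22.2 kcal/mol in the gas phase.

C8 bears the chlorine on both sides of the step, and C4 bears the trifluoromethyl group.

With the conductor-like model, acetonitrile raises the barrier by 1.4 kcal/mol; toluene raises it by 0.8 kcal/mol.

As drawn, C3 has its double bond to the oxygen on both sides of the step.

With SMD, acetonitrile raises the barrier by 2.1 kcal/mol; toluene raises it by 1.4 kcal/mol.

The two continuum models part most for acetonitrile: SMD gives a barrier 0.7 kcal/mol higher than the conductor-like model.

The charges are IAO charges.

The labelled atoms are the carbons C3, C7, C4 and C8 of the reactant as drawn, and the bonds that change at them are C3-C8, C3-C7, C4-C8 and C7-C4.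

At the transition state the labelled atoms bear 0.18 e more charge, signs aside, than at the reactant end of the path.

Of every 100 steps computed alike whose labelled atoms bear over 0.10 e more charge, signs aside, at the transition state, acetonitrile in the conductor-like model lowers the barrier in 64, leaves it about the same in 21 and raises it in 15: this step is one of the 15 with the higher barrier; in SMD acetonitrile raises this step's barrier.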